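What sits on the reacting atoms? Take the reaction as drawn: `CCC(=O)[N-:2][N+:8](C)=[CH2:9].C[C:1]#[C:3]C(F)(F)F>>CCC(=O)[N:2]1[N:8](C)[CH2:9][C:1](C)=[C:3]1C(F)(F)F`. N2 carries the formal negative charge and an acyl group. N8 carries the formal positive charge and a methyl group, and it is double-bonded to the methylene carbon C9. On the alkyne, C1 bears a methyl group and C3 bears a trifluoromethyl group. As drawn, from left to right, this step is a 1,3-dipolar cycloaddition of an azomethine imine to an alkyne. Two bonds form: C9-C1 and N2-C3. C9-N8 drops to a single bond, and C1-C3 drops from a triple to a double bond. The product as drawn holds a five-membered ring.

What could be inferred from this drawing alone? The forecaster reasoned that the acyl group on N2 would delocalize the negative charge and lower the reactivity of the dipole. It reasoned that the trifluoromethyl group would pull the alkyne orbitals down. The forecaster expected a moderate match of electron demand. It expected the methyl group on C1 to raise the barrier a little. The forecaster reasoned that the reaction would trade one carbon-carbon pi bond and the delocalized dipole for two new sigma bonds. It expected conjugation of the ring double bond with N2 and its acyl group to stabilize the product further. The forecaster expected a negative reaction energy from this trade.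

What must be fixed before a barrier means anything? Unless something else is named, barriers are counted from the separated molecules and given in electronic energy, in the gas phase, at ωB97M-V/def2-TZVP//B3LYP-D3(BJ)/def2-SVP. The calculation places the saddle point at a barrier of 12.9 kcal/mol above the separated molecules, in electronic energy at ωB97M-V/def2-TZVP//B3LYP-D3(BJ)/def2-SVP in the gas phase. On the height of this saddle point, the blind forecast of 18.0 kcal/mol for the barrier in electronic energy above the separated molecules at ωB97M-V/def2-TZVP//B3LYP-D3(BJ)/def2-SVP in the gas phase proved 5.1 kcal/mol too high.

Is bare electronic energy enough? Zero-point energy is the first thing to ask about, and with it the step has a barrier of 14.1 kcal/mol above the separated molecules, in electronic energy with zero-point energy at ωB97M-V/def2-TZVP//B3LYP-D3(BJ)/def2-SVP in the gas phase. The enthalpy of activation is the difference in enthalpy between the saddle point and its starting point, where enthalpy is the electronic energy plus zero-point energy, thermal energy and the pressure-volume term. This step has a barrier of 13.7 kcal/mol above the separated molecules, in enthalpy at ωB97M-V/def2-TZVP//B3LYP-D3(BJ)/def2-SVP in the gas phase. The barrier, counted from the separated molecules, moves by 0.8 kcal/mol when enthalpy takes the place of electronic energy at B3LYP-D3(BJ)/def2-SVP in the gas phase: the two values count as about the same.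

And free energy? The harmonic treatment yields a barrier of 27.5 kcal/mol above the separated molecules, in free energy (harmonic, 1 atm) at ωB97M-V/def2-TZVP//B3LYP-D3(BJ)/def2-SVP in the gas phase. The barrier, counted from the separated molecules, rises by 14.6 kcal/mol when free energy (harmonic, 1 atm) takes the place of electronic energy at B3LYP-D3(BJ)/def2-SVP in the gas phase. Do the low modes matter? Their treatment after Grimme yields a barrier of 27.8 kcal/mol above the separated molecules, in free energy (low modes after Grimme, 1 atm) at ωB97M-V/def2-TZVP//B3LYP-D3(BJ)/def2-SVP in the gas phase. Does the standard state matter? The other standard state gives a barrier of 25.6 kcal/mol above the separated molecules, in free energy (harmonic, 1 M) at ωB97M-V/def2-TZVP//B3LYP-D3(BJ)/def2-SVP in the gas phase. Its counterpart with Grimme's low modes is a barrier of 25.9 kcal/mol above the separated molecules, in free energy (low modes after Grimme, 1 M) at ωB97M-V/def2-TZVP//B3LYP-D3(BJ)/def2-SVP in the gas phase.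

Where should the count begin? The two partners also form a complex, and this second starting point gives a barrier of 12.5 kcal/mol above the complex of the two partners, in electronic energy at ωB97M-V/def2-TZVP//B3LYP-D3(BJ)/def2-SVP in the gas phase. In harmonic free energy the same start gives a barrier of 16.3 kcal/mol above the complex of the two partners, in free energy (harmonic, 1 M) at ωB97M-V/def2-TZVP//B3LYP-D3(BJ)/def2-SVP in the gas phase.

Where does the step lead? The path ends with a -57.2 kcal/mol reaction energy between the minima at the two ends of the path, in electronic energy at ωB97M-V/def2-TZVP//B3LYP-D3(BJ)/def2-SVP in the gas phase. Beside it stands a -55.7 kcal/mol reaction energy between the minima at the two ends of the path, in electronic energy at B3LYP-D3(BJ)/def2-SVP in the gas phase. The two sides show a -61.8 kcal/mol reaction energy between the separate, relaxed molecules of the two sides, in electronic energy at ωB97M-V/def2-TZVP//B3LYP-D3(BJ)/def2-SVP in the gas phase. The blind forecast of -45.0 kcal/mol for the reaction energy in electronic energy between the separate, relaxed molecules of the two sides at ωB97M-V/def2-TZVP//B3LYP-D3(BJ)/def2-SVP in the gas phase proved 16.8 kcal/mol too high.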